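Question: for the fragmentation `[H]/[N:7]=[C:2](\[NH:9][CH3:3])[N:8](C)O>>C[N:8](O)[CH3:3].[NH:7]=[C:2]=[NH:9]`, how high is the barrier, how long are the breaking bonds at the transition state, and where between the two sides does that transition state stand?

The forecaster could see the drawn structures, the list of bonds that change, and the method to be used; it could see no number of the calculation. The reactant `[H]/[N:7]=[C:2](\[NH:9][CH3:3])[N:8](C)O` has a central carbon, C2, that carries three nitrogens: the imine nitrogen N7, the nitrogen N9 with the methyl carbon C3, and the nitrogen N8 with its own methyl group and a hydroxyl group. The products are `C[N:8](O)[CH3:3]` and `[NH:7]=[C:2]=[NH:9]`. Between the two drawings C3-N8 forms, C3-N9 breaks and N8-C2 breaks. The reacting atoms C3, N9, C2 and N8 form a ring of four atoms at the transition state.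

The forecaster reasoned that a saturated carbon handed between two nitrogens in a four-membered arrangement would overlap poorly with both partners. It reasoned that cutting the bond from N8 to the central carbon would add to the cost. The forecaster thought that the oxygen next to N8 would sharpen the lone pair that attacks the methyl group, and that N7 could push electron density toward C2 as N8 departs. The forecaster judged that this help would be limited, so the barrier was expected to be high. For the geometry, the forecaster pictured the methyl group roughly equally shared between N9 and N8, with C3-N9 expected to be stretched. It reasoned that N8-C2 would lengthen by a smaller amount, because the pi system at C2 should resist the cleavage until the methyl transfer had advanced. The forecaster concluded that the transition state would be central.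

Now the calculation, geometry before energy. The saddle point shows C3-N8 at 2.21 Å and C3-N9 at 2.38 Å and N8-C2 at 1.48 Å at the transition state. On the two bonds to the methyl carbon: C3-N9 at the transition state, 2.38 Å, is longer than C3-N8, 2.21 Å. For what follows, by bond order is meant the Wiberg bond order in the IAO basis, by charge the IAO charge, at B3LYP-D3(BJ)/def2-SVP on the data set's geometries. The calculation gives a bond order of 0.34 for C3-N8 at the transition state, a bond order of 0.36 for C3-N9 and a bond order of 0.87 for N8-C2. On how far each has come: C3-N8 stands at 33% of its change in bond order, and C3-N9 stands at 64% of its change in bond order. For the third bond, N8-C2 stands at 24% of its change in bond order. On the two breaking bonds: at the transition state, N8-C2 is less advanced than C3-N9. On the two bonds at C3: at the transition state, C3-N9 is further along than C3-N8. Across the set, the three forming and breaking bonds have made 40% of their change in bond order on average at the transition state, and the calculation gives a synchronicity of 0.71 at the transition state. The two remaining bonds at the central carbon show a bond order of 1.33 for N9-C2 at the transition state and a bond order of 1.69 for C2-N7. The charges in the ring come out as a charge of -0.28 e on C3, a charge of -0.57 e on N9 and a charge of 0.33 e on C2. The receiving nitrogen carries a charge of 0.01 e on N8.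

The question of height needs a convention: barriers are counted from the reactant as the data set optimised it on its own; unless something else is named they are given in electronic energy, in the gas phase, at B3LYP-D3/TZVP. Bond orders and charges are ours, at B3LYP-D3(BJ)/def2-SVP on the geometries of the RGD1 data set; the energies are that set's own, at B3LYP-D3/TZVP; the set assigned the saddle point to this reaction with a trained classifier, and it reports no path followed from it at a DFT level. The calculation gives an 82.5 kcal/mol barrier in electronic energy at B3LYP-D3/TZVP in the gas phase (above the reactant as the data set optimised it on its own). Between the two sides it gives a reaction energy of 17.8 kcal/mol in electronic energy at B3LYP-D3/TZVP in the gas phase (between the molecules of the two sides, each as the data set optimised it on its own). For the back reaction it gives a reverse barrier of 64.8 kcal/mol in electronic energy at B3LYP-D3/TZVP in the gas phase (above the separate products, each as the data set optimised it on its own).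

The verdicts, item by item. On the barrier: the blind forecast of 52.0 kcal/mol for the barrier in electronic energy at B3LYP-D3/TZVP in the gas phase (above the reactant as the data set optimised it on its own) lies 30.5 kcal/mol under the calculated value. On the bond from the methyl carbon to N9: the blind forecast of 2.05 Å for C3-N9 at the transition state is 0.33 Å shorter than the calculated value. On the bond from N8 to the central carbon: the forecast of 1.85 Å for N8-C2 is 0.37 Å longer than the calculated value. On the position of the transition state: the blind forecast that the transition state would be central holds: the transition state is central.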